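Start with what sits on the reacting atoms. In `CCC/[C:7](C)=[S+:6]/[O-:8]`, C7 carries a methyl group and a propyl group and is double-bonded to S6. S6 holds O8, and the drawing puts a formal plus charge on S6 and a formal minus charge on O8. The partner, `COC(=O)C[C:3]#[CH:1]`, is a terminal alkyne: C1 bears a hydrogen, and C3 bears a methylene group joined to the carbonyl carbon of a methyl ester. Two bonds form: C7-C1 ties the carbon end of the sulfur unit to the terminal alkyne carbon, and O8-C3 ties its oxygen to the alkyne carbon that bears the methylene. C7-S6 drops to a single bond, and C1-C3 drops to a double bond. New in `CCC[C@:7]1(C)[S:6][O:8][C:3](CC(=O)OC)=[CH:1]1` is a ring of five atoms, closed through sulfur and oxygen and holding a carbon-carbon double bond. C7 now bears S6, C1, the methyl and the propyl, four different groups, and is drawn as a stereocentre. C1 keeps its hydrogen, C3 now bears O8 and the methylene, and the formal charges on S6 and O8 are gone.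

We have computed 35 reactions of this reaction's class ourselves and counted them into a card (the numbers of one class's reactions, counted together); as drawn, each of them is a 1,3-dipolar cycloaddition of a sulfine (a thiocarbonyl oxide) to an alkyne; without exception they pair a thiocarbonyl S-oxide with a terminal alkyne; where a reaction has more than one path, the card counts the one that bonds the substituted carbon of the alkyne to the oxygen end of the dipole. The level is ωB97M-V/def2-TZVP//B3LYP-D3(BJ)/def2-SVP in the gas phase, the energies are electronic, and a barrier counts from the separated molecules. With 20.0 kcal/mol as their median, eight of ten of the card's barriers fall between 18.5 kcal/mol and 23.1 kcal/mol. On its own members, one left out at a time, the card's estimate errs by 1.4 kcal/mol on the mean and stays within two kcal/mol for 66% of them. The card's estimate for this reaction, made without it, comes to 19.9 kcal/mol. 22.0 kcal/mol is the barrier from this reaction's own calculation. Against the card's middle eight tenths this barrier lies inside the span. At 2.1 kcal/mol too low, the estimate's miss is larger than the card's mean error of 1.4 kcal/mol. At the saddle point, C7-C1 spans 2.11 Å to 2.25 Å over the card's middle eight tenths, is estimated at 2.15 Å and calculated at 2.13 Å; O8-C3 spans 2.08 Å to 2.35 Å over the card's middle eight tenths, is estimated at 2.26 Å and calculated at 2.24 Å.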